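`N#C[C:6]#[N+:8][O-:9].O=S(=O)(c1ccc(Cl)cc1)[C:1]#[N:7]`

Let us start with the ring on the board, the one in which the bonds change: at the saddle point the reacting atoms C6, N8, O9, C1 and N7 form a ring of five atoms. We write the step as drawn: `N#C[C:6]#[N+:8][O-:9].O=S(=O)(c1ccc(Cl)cc1)[C:1]#[N:7]>>N#C[c:6]1[n:8][o:9][c:1](S(=O)(=O)c2ccc(Cl)cc2)[n:7]1`.

The step drawn here, read from left to right, is a 1,3-dipolar cycloaddition of a nitrile oxide to a cyano group.

Let us read the left side atom by atom. In one molecule, C6 carries a cyano group and is triply bonded to N8. N8 bears a positive formal charge and is bonded to O9, which bears a negative formal charge. In the other molecule, C1 is triply bonded to N7, and C1 is also bonded to the sulfur of a sulfonyl group, which carries a chlorinated benzene ring. Two bonds form, C6-N7 and O9-C1. Neither C6-N8 nor N7-C1 is drawn triple on the right. The product has a five-membered ring of two carbons, two nitrogens and one oxygen, and it keeps the cyano group and the sulfonyl group.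

The saddle point and the minima on both sides are optimised at B3LYP-D3(BJ)/def2-SVP, and every other level is a single point on those geometries. So we have three questions for the board. How high is the barrier at the geometry's own level? What do the other levels give for this one saddle point? How far does each of them lie from the geometry's own value?

We need a convention for the energies: unless something else is named, an energy here is an electronic energy at B3LYP-D3(BJ)/def2-SVP in the gas phase and a barrier is counted from the separated molecules. The calculation finds a barrier of 10.9 kcal/mol in electronic energy above the separated molecules at B3LYP-D3(BJ)/def2-SVP in the gas phase. Now we turn to the single points. A second functional on the same basis set gives a barrier of 11.3 kcal/mol in electronic energy above the separated molecules at PBE0-D3(BJ)/def2-SVP//B3LYP-D3(BJ)/def2-SVP in the gas phase. A third functional, again on that basis set, gives a barrier of 14.8 kcal/mol in electronic energy above the separated molecules at ωB97X-D/def2-SVP//B3LYP-D3(BJ)/def2-SVP in the gas phase. With that third functional on a second basis set, we arrive at a barrier of 15.6 kcal/mol in electronic energy above the separated molecules at ωB97X-D/6-311+G(d,p)//B3LYP-D3(BJ)/def2-SVP in the gas phase.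

Now we look at the far end of the path, the product against the two starting molecules. The geometry's own level gives a -51.4 kcal/mol reaction energy in electronic energy between the separate, relaxed molecules of the two sides at B3LYP-D3(BJ)/def2-SVP in the gas phase. For the second functional we write down a -59.5 kcal/mol reaction energy in electronic energy between the separate, relaxed molecules of the two sides at PBE0-D3(BJ)/def2-SVP//B3LYP-D3(BJ)/def2-SVP in the gas phase. The third functional gives a -59.4 kcal/mol reaction energy in electronic energy between the separate, relaxed molecules of the two sides at ωB97X-D/def2-SVP//B3LYP-D3(BJ)/def2-SVP in the gas phase. On the second basis set we have a -56.5 kcal/mol reaction energy in electronic energy between the separate, relaxed molecules of the two sides at ωB97X-D/6-311+G(d,p)//B3LYP-D3(BJ)/def2-SVP in the gas phase.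

Back to the barrier, and to the shifts, which we take in the same order of levels. Set against B3LYP-D3(BJ)/def2-SVP, PBE0-D3(BJ)/def2-SVP//B3LYP-D3(BJ)/def2-SVP moves the barrier, counted from the separated molecules, by 0.4 kcal/mol: the two values count as about the same; both barriers are in electronic energy in the gas phase. Next on the board: set against B3LYP-D3(BJ)/def2-SVP, ωB97X-D/def2-SVP//B3LYP-D3(BJ)/def2-SVP raises the barrier, counted from the separated molecules, by 3.9 kcal/mol; both barriers are in electronic energy in the gas phase. We close the column with the second basis set: set against B3LYP-D3(BJ)/def2-SVP, ωB97X-D/6-311+G(d,p)//B3LYP-D3(BJ)/def2-SVP raises the barrier, counted from the separated molecules, by 4.7 kcal/mol; both barriers are in electronic energy in the gas phase.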